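`C[C:10](CO)=[CH2:7].Fc1c(F)c(F)c([C:5](=[O:6])[O:9][OH:3])c(F)c1F`

Three bonds have to be made, C7-O3, C10-O3 and H3-O6, and two have to be broken, O3-H3 and O3-O9, in `C[C:10](CO)=[CH2:7].Fc1c(F)c(F)c([C:5](=[O:6])[O:9][OH:3])c(F)c1F>>C[C@:10]1(CO)[CH2:7][O:3]1.Fc1c(F)c(F)c([C:5]([OH:6])=[O:9])c(F)c1F`. As drawn, from left to right, this step is an epoxidation of an alkene by a peracid (the Prilezhaev reaction).

The alkene partner is a small allylic alcohol, `[CH2:7]=[C:10](C)CO`. C7 is a plain methylene end with two hydrogens, and C10, at the other end of the C7-C10 double bond, carries a methyl group and a hydroxymethyl group. The oxygen of that hydroxymethyl group carries no label, so it takes no part in the bond changes as drawn.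

The oxidant is `[O:6]=[C:5]([O:9][OH:3])c1c(F)c(F)c(F)c(F)c1F`, and its working end hangs off a benzene ring that bears five fluorines. C5 sits on that ring, with O6 double-bonded to it and O9 singly bonded, and O9 is joined to O3, which carries H3. O3 is the oxygen handed over to the alkene: it gives up its bonds to O9 and to H3 and takes on two new ones, to C7 and to C10. H3 goes over to O6, and that makes the new H3-O6 bond. Within the peracid, O9-C5 rises to a double bond and C5-O6 drops to a single bond. On the alkene side, C7-C10 drops to a single bond.

What is new in `C[C@:10]1(CO)[CH2:7][O:3]1` is a three-membered ring of C7, C10 and O3, with C10 a stereocentre that keeps its methyl and hydroxymethyl groups. What is new in the acid `[O:9]=[C:5]([OH:6])c1c(F)c(F)c(F)c(F)c1F` is the carbon-oxygen double bond at O9, with the former H3 on O6.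

Counted from the separated molecules: electronic energies, gas phase, geometries from B3LYP-D3(BJ)/def2-SVP throughout.

+2.3 kcal/mol: by so much this step's barrier moves from B3LYP-D3(BJ)/def2-SVP, 3.8 kcal/mol, to B3LYP-D3(BJ)/def2-TZVP, 6.1 kcal/mol.

That move has a median of +1.9 kcal/mol in its class (149 steps computed alike) and runs from +0.8 kcal/mol to +3.1 kcal/mol in eight of ten: this step lies inside that span.

In eight of ten or more of these steps the class's median, added to the barrier at B3LYP-D3(BJ)/def2-SVP, gave the barrier at B3LYP-D3(BJ)/def2-TZVP to within 1.2 kcal/mol: on a next step of the class computed alike allow for that much.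

For this step the sum is 5.7 kcal/mol and the barrier at B3LYP-D3(BJ)/def2-TZVP 6.1 kcal/mol: 0.4 kcal/mol apart, within the allowance.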